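`O=[CH:3][C@@H:9]1C[C@@H]1O`

The bonds H9-H3, C9-H9, C3-H3 and C9-C3 are the ones you need to watch in `O=[CH:3][C@@H:9]1C[C@@H]1O>>[H][H].O=[C:3]=[C:9]1C[C@@H]1O`. A class means here the same pattern of bonds that form, break or change their order, between the same elements; its members are steps of two public data sets, computed anew.

What are you looking at on the left? A single molecule, built on a three-membered carbon ring. Walk round that ring with me: C9, then an unlabelled methylene carbon, then a carbon that bears a hydroxyl group and one hydrogen, and back to C9. Those three ring atoms make a cyclopropane. What hangs on C9? Two things outside the ring: the hydrogen H9 and an aldehyde group, joined through C3. And C3 itself? It carries the hydrogen H3 and a double bond to oxygen, and its remaining bond runs to C9. You see, then, that H3 and H9 sit on neighbouring carbons, one at each end of C9-C3.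

What has to happen? C9-H9 breaks. C3-H3 breaks. H9-H3 forms, and those two atoms leave as a molecule of dihydrogen. C9-C3 rises to a double bond. Count with me: two bonds break, one forms, and one changes its order. What do you have on the right, besides the dihydrogen? The three-membered ring is still there, C9 now holds a double bond to C3 in place of H9, and C3 holds double bonds to C9 and to oxygen and bears no hydrogen.

And the reacting atoms at the saddle point? They form a ring of four atoms: C9, C3, H3 and H9.

Barriers from the minimum at the reactant end of the path, in electronic energy, in the gas phase, on geometries optimised at B3LYP-D3(BJ)/def2-SVP. -1.5 kcal/mol: by so much this step's barrier moves from M06-2X/def2-TZVP, 97.8 kcal/mol, to ωB97M-V/def2-TZVP, 96.3 kcal/mol. For that change the class's median is -0.5 kcal/mol over 89 steps computed alike; eight of ten lie between -2.1 kcal/mol and +0.2 kcal/mol; this step lies inside that span. The class's median move, -0.5 kcal/mol, is small: what counts on a next step of this class computed alike is the allowance: the barrier at M06-2X/def2-TZVP with the median added came within 1.6 kcal/mol of the barrier at ωB97M-V/def2-TZVP in eight of ten or more of these steps. On this step itself 97.8 kcal/mol with the median added gives 97.3 kcal/mol, 1.0 kcal/mol from the 96.3 kcal/mol at ωB97M-V/def2-TZVP: within that allowance; taken as it is, the barrier at M06-2X/def2-TZVP misses that at ωB97M-V/def2-TZVP by 1.5 kcal/mol; this step is one of the 89 steps counted.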